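The forecaster thought the polarized selenium-oxygen bond would act as an internal base. The drawing to read is `COCCC[C@:8](C)([CH3:4])[Se@:2](C)=[O:5]>>COCCC[C:8](C)=[CH2:4].C[Se:2][OH:5]`. As drawn, from left to right, this step is a selenoxide syn elimination.

Selenium, Se2, carries a methyl group, the oxygen O5 and the carbon C8. C8 is a tertiary carbon: it carries Se2, the methyl carbon C4, a second methyl group and a chain of three methylene groups that ends in a methoxy group. H4 is one of the hydrogens of C4. As drawn, H4-O5 forms, H4-C4 breaks and C8-Se2 breaks, while C4-C8 rises to a double bond and Se2-O5 drops to a single bond. The right side holds an alkene with a methylene end at C4, and a small selenium compound in which Se2 keeps its methyl group and O5 now carries the former H4.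

What was to be expected of the hydrogen? The forecaster pictured the transfer of H4 to O5 as the advanced part of the step. It reasoned that H4-C4 should be clearly stretched at the transition state, with H4 standing between C4 and O5.

And the bond to selenium? The forecaster judged C8-Se2 to be long and weak, so it expected a moderate stretch of that bond. It argued that the cleavage of this heavy-atom bond should be only partial at the transition state.

What overall look should come of this? The forecaster inferred from these two pictures that the transition state should be central.

How high should the step be? The forecaster argued that the tertiary C8 could support the positive character developing as C8-Se2 lengthens. It concluded that this should lower the barrier. The forecaster reasoned that a polar transition state with nothing around it to stabilize it should raise the barrier again.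

The calculation now takes these questions one by one, and the hydrogen comes first. On the carbon side the path opens with H4-C4 at 1.10 Å at the reactant end of the path, and the optimised structure then has H4-C4 at 1.29 Å at the transition state. The forecast of 1.35 Å for H4-C4 is 0.06 Å longer than the calculated value and counts as a hit. In that same structure the oxygen side shows H4-O5 at 1.33 Å, and the path closes with H4-O5 at 0.98 Å at the product end of the path.

The carbon-selenium bond comes next. In the calculation the path starts from C8-Se2 at 2.05 Å at the reactant end of the path, and the saddle of the path has C8-Se2 at 2.57 Å at the transition state. The forecast of 2.45 Å for C8-Se2 is 0.12 Å shorter than the calculated value and counts as a hit.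

What does the whole transition state look like? The charges are IAO charges and the bond orders are of Wiberg's kind, in the IAO basis, at B3LYP-D3(BJ)/def2-SVP. The three drawn bonds at this point carry a bond order of 0.36 for H4-O5 at the transition state, a bond order of 0.54 for H4-C4 and a bond order of 0.39 for C8-Se2. The carbon pair that becomes the alkene shows a bond order of 1.30 for C4-C8. The bond order of C8-Se2 at the transition state, 0.39, is smaller than that of H4-C4, 0.54. H4-C4 has made 45% of its change in bond order at the transition state, and H4-O5 has made 43% of its change in bond order. At the transition state, H4-C4 and H4-O5 are about equally far along, and along the path H4-C4 and H4-O5 change together. C8-Se2 has made 50% of its change in bond order at the transition state. By this measure, the forecast that the transfer of H4 to O5 would be the advanced part of the step does not hold. On average the three forming and breaking bonds stand at 46% of their change in bond order, alongside a synchronicity of 0.96 at the transition state. The path has a single stage. The blind forecast that the transition state would be central holds: this is a central transition state.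

That leaves the height of the step. The setting, unless another is named: electronic energy, ωB97M-V/def2-TZVP//B3LYP-D3(BJ)/def2-SVP, the gas phase, with a barrier measured from the reactant at its lowest located minimum. Between the two sides the calculation places a reaction energy of 2.9 kcal/mol at ωB97M-V/def2-TZVP//B3LYP-D3(BJ)/def2-SVP in the gas phase, in electronic energy, between the separate, relaxed molecules of the two sides. The climb along the path comes out as a 25.7 kcal/mol barrier at ωB97M-V/def2-TZVP//B3LYP-D3(BJ)/def2-SVP in the gas phase, in electronic energy, above the reactant at its lowest located minimum. The blind forecast of 20.0 kcal/mol for the barrier in electronic energy above the reactant at its lowest located minimum at ωB97M-V/def2-TZVP//B3LYP-D3(BJ)/def2-SVP in the gas phase lies 5.7 kcal/mol under the calculated value.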